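`C/C(CC#N)=[C:7]1\[CH2:2][C:8](=O)[O:6]1>>CC(CC#N)=[C:7]=[CH2:2].O=[C:8]=[O:6]`

`C/C(OC(C)C)=[C:7]1\[CH2:2][C:8](=O)[O:6]1>>CC(OC(C)C)=[C:7]=[CH2:2].O=[C:8]=[O:6]`

One class holds both reactions shown: taken from left to right as drawn, either one is a loss of carbon dioxide from a 4-alkylidene beta-lactone to an allene.

Same in both reactions: the left-hand side has a four-membered ring of C7, C2, C8 and O6, with a carbonyl oxygen on C8 and, on C7, an exocyclic double bond to a carbon that bears a methyl group. That carbon's remaining substituent is the one thing that separates the two: in the cyanomethyl member it is a cyanomethyl group, in the isopropoxy member an isopropoxy group, bound through its oxygen. Each left-hand side is one molecule; each right-hand side is two, an allene and carbon dioxide. C2-C8 breaks and O6-C7 breaks, so the ring is gone. C2-C7 rises to a double bond, which gives the allene, with C7 in its middle and C2 as its methylene end. C8-O6 rises to a double bond, which gives carbon dioxide, made up of C8, O6 and the carbonyl oxygen. On both sides the changed group stands on the carbon next to C7, and its attachment atom lies two bonds from C7. On the right-hand side that carbon is the other end of the allene.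

In the solvent model no structure is relaxed again: reactants and products stand as optimised in the gas phase; reaction energies are ranked with their signs, the more negative being the lower, and not ranked at 1.0 kcal/mol or less apart; the four reaction energies are electronic energies, computed at B3LYP-D3(BJ)/def2-SVP; a reaction energy is, for both members, the difference between the separate, relaxed molecules of the two sides, left-hand side subtracted from right-hand side.

The cyanomethyl member's reaction energy in the gas phase amounts to 1.4 kcal/mol, the isopropoxy member's to -0.1 kcal/mol: a difference of 1.5 kcal/mol, and the isopropoxy member lies lower.

The cyanomethyl member has a reaction energy of 3.4 kcal/mol in a conductor-like polarizable continuum model of acetonitrile, the isopropoxy member one of 1.6 kcal/mol; the two differ by 1.8 kcal/mol, with the isopropoxy member the lower.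

The isopropoxy member's reaction energy less the cyanomethyl member's equals the energy of an exchange on paper, in which the isopropoxy member's reaction runs forwards and the cyanomethyl member's backwards.

As the medium changes, the cyanomethyl member's reaction energy shifts by +2.0 kcal/mol, the isopropoxy member's by +1.7 kcal/mol; that takes the difference from -1.5 kcal/mol to -1.8 kcal/mol: a change of 0.3 kcal/mol.

The count for this class covers 51 pairs built from 44 reactions: a reaction energy shifts by 1.4 kcal/mol in the median, a difference by 0.6 kcal/mol (sizes only); eight in ten differences change by 1.2 kcal/mol at most; ranking is possible in the gas phase for 29 pairs: in the conductor-like model of acetonitrile the ranking comes out the same in 22, opposite in none, too close to call in 7; this pair was itself counted for the class.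

For a pair of the class that was not counted, the difference in the gas phase serves as the estimate in the conductor-like model of acetonitrile, to within 1.2 kcal/mol eight times out of ten; the ranking is kept in 22 of 29 ranked pairs; one reaction energy alone shifts by 1.4 kcal/mol in the median, at least double the 0.6 kcal/mol of a difference; the 1.2 kcal/mol reflects how the differences scatter, not how accurate the continuum model is.

Held against that rule, this pair's difference changes by 0.3 kcal/mol, within the rule's 1.2 kcal/mol; in the gas phase as in the conductor-like model of acetonitrile, the lower reaction energy belongs to the isopropoxy member.

How often such an estimate holds was counted on some computed cases of the class; for further cases it may hold less often.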